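The bonds to be made and broken can be read off the drawn step: `FC(F)[CH2:9][OH:1].c1coc(C[CH:8]=[O:5])n1>>FC(F)[CH:9]=[O:1].c1coc(C[CH2:8][OH:5])n1`. H9 has to leave C9 and bond to C8, so H9-C9 breaks and H9-C8 forms. H1 has to leave O1 and bond to O5, so O1-H1 breaks and H1-O5 forms. C9-O1 rises to a double bond, and C8-O5 drops to a single bond. The five-membered ring, joined through a methylene group to C8, stays as drawn on both sides, and so does the carbon with its two fluorines next to C9.

The step drawn here, read from left to right, is an uncatalysed transfer of two hydrogens from an alcohol to a carbonyl group.

Which structures do the energies belong to? The saddle point and the minima on both sides were optimised at B3LYP-D3(BJ)/def2-SVP, and every other level here is a single point on those structures. For the energies, here the level is B3LYP-D3(BJ)/def2-SVP in the gas phase, energies are told in electronic energy and a barrier is measured from the separated molecules, save where something else is named.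

What does each of the other levels do to the barrier? Take B3LYP/def2-SVP to begin with, the same level with the dispersion term removed. At B3LYP-D3(BJ)/def2-SVP, in electronic energy, the D3(BJ) dispersion term lowers the barrier, counted from the separated molecules, by 5.8 kcal/mol.

And a single point at B3LYP/6-31G(d)? Set against B3LYP-D3(BJ)/def2-SVP, B3LYP/6-31G(d)//B3LYP-D3(BJ)/def2-SVP raises the barrier, counted from the separated molecules, by 8.7 kcal/mol; both barriers are in electronic energy in the gas phase.

What remains is the other functional, PBE0-D3(BJ)/def2-SVP. Set against B3LYP-D3(BJ)/def2-SVP, PBE0-D3(BJ)/def2-SVP//B3LYP-D3(BJ)/def2-SVP lowers the barrier, counted from the separated molecules, by 1.8 kcal/mol; both barriers are in electronic energy in the gas phase.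

How high, then, is the barrier itself at each level? The reference is a 20.4 kcal/mol barrier in electronic energy above the separated molecules at B3LYP-D3(BJ)/def2-SVP in the gas phase. In the order of the shifts, next stands a 26.2 kcal/mol barrier in electronic energy above the separated molecules at B3LYP/def2-SVP//B3LYP-D3(BJ)/def2-SVP in the gas phase. Then comes a 29.1 kcal/mol barrier in electronic energy above the separated molecules at B3LYP/6-31G(d)//B3LYP-D3(BJ)/def2-SVP in the gas phase. The series closes with an 18.6 kcal/mol barrier in electronic energy above the separated molecules at PBE0-D3(BJ)/def2-SVP//B3LYP-D3(BJ)/def2-SVP in the gas phase.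

What separates the two sides of the step once the molecules are apart and relaxed? The calculation finds a 2.6 kcal/mol reaction energy in electronic energy between the separate, relaxed molecules of the two sides at B3LYP-D3(BJ)/def2-SVP in the gas phase. Taken in the same order, the next two levels give a 3.1 kcal/mol reaction energy in electronic energy between the separate, relaxed molecules of the two sides at B3LYP/def2-SVP//B3LYP-D3(BJ)/def2-SVP in the gas phase and a 3.0 kcal/mol reaction energy in electronic energy between the separate, relaxed molecules of the two sides at B3LYP/6-31G(d)//B3LYP-D3(BJ)/def2-SVP in the gas phase. The series closes with a 2.7 kcal/mol reaction energy in electronic energy between the separate, relaxed molecules of the two sides at PBE0-D3(BJ)/def2-SVP//B3LYP-D3(BJ)/def2-SVP in the gas phase. Outside that comparison, ωB97M-V/def2-TZVP, which benchmarks usually find more accurate, gives this step a barrier of 30.3 kcal/mol on the same geometries.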